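`N[C:5](=O)[O:3]/[C:7](O)=[NH+:9]\[CH2-:4]`

Let us draw the ring on the board, the ring of five atoms in which everything happens: C4, N9, C7, O3, C5, and back to C4. The reactant is `N[C:5](=O)[O:3]/[C:7](O)=[NH+:9]\[CH2-:4]`. C4 is the methylene end with the formal negative charge, and it sits on N9, which carries the formal positive charge and is drawn with a double bond to C7. C7 bears a hydroxyl group and O3, and O3 carries C5, the carbon of the carbamoyl group with its own carbonyl oxygen and amino group. Four of the five ring contacts are bonds already; the fifth, between C4 and C5, is open.

The product is `N[C:5](=O)[CH2:4][NH:9][C:7](O)=[O:3]`. Here C5 sits on C4, and O3 is the carbonyl oxygen of a carbamic acid group at C7. So the carbamoyl group moves from oxygen to carbon. C4-C5 forms. C5-O3 breaks. In the drawing C7-O3 rises to a double bond, C7-N9 drops to a single bond, and the formal charges on C4 and N9 are gone.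

What do we want to know? Where on the path does the transition state lie? How high is it? How do C4-C5 and C5-O3 stand there, and does the path pass through any stop on the way?

We need two conventions on the board. For anything we say about how much of a bond is present, bond orders are Wiberg bond orders in the IAO basis. For heights, energies are given in electronic energy at B3LYP-D3(BJ)/def2-SVP in the gas phase, unless something else is named, and a barrier is counted from the minimum at the reactant end of the path.

We begin with the outline of the path, and the calculation finds that the path runs in one stage. As for the place of the top, the transition state comes at 29% of the stretch of the path in which the bonds change, and judged by how far the bond changes have come, the transition state is early.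

Now we stop at that top and look at the two contacts of C5, the one to the methylene carbon and the one to the oxygen it is leaving. The calculation finds that at 29% of the stretch of the path in which the bonds change the electronic energy at B3LYP-D3(BJ)/def2-SVP in the gas phase is 12.6 kcal/mol above the minimum at the reactant end of the path, with C4-C5 at 2.61 Å (bond order 0.16), C5-O3 at 1.51 Å (0.73).

For the height we write both values side by side. The geometry's own level gives a barrier of 12.6 kcal/mol in electronic energy above the minimum at the reactant end of the path at B3LYP-D3(BJ)/def2-SVP in the gas phase. The single point on the same geometry gives a barrier of 8.5 kcal/mol in electronic energy above the minimum at the reactant end of the path at ωB97M-V/def2-TZVP//B3LYP-D3(BJ)/def2-SVP in the gas phase.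

Next we ask where each of the two bonds passes the midpoint of its own change. According to the calculation, C4-C5 reaches half of its change at 49% of the stretch of the path in which the bonds change, and C5-O3 reaches half of its change at 46% of that stretch.

What remains is the product end. There we look at the same two distances again, and at the energy of the chain once the carbamoyl group has arrived on carbon. The calculation finds that at 99% of the stretch of the path in which the bonds change the electronic energy at B3LYP-D3(BJ)/def2-SVP in the gas phase is -51.2 kcal/mol above the minimum at the reactant end of the path, with C4-C5 at 1.59 Å (bond order 0.91), C5-O3 at 2.21 Å (0.06).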